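`C[Si:1](C)(C)[C:5](c1ccc(C#N)cc1)=[O:9]`

Three methyl groups sit on the silicon atom Si1, and Si1 is bonded directly to the carbonyl carbon C5. C5 bears two further groups: the oxygen O9, joined to it by a double bond, and a benzene ring, attached through one ring carbon. That ring carries a cyano group at the para position, opposite the ring carbon bonded to C5. No hydrogen stands on Si1, on C5 or on O9, and no formal charge stands on any atom of the reactant. The step as drawn is `C[Si:1](C)(C)[C:5](c1ccc(C#N)cc1)=[O:9]>>C[Si:1](C)(C)[O:9][C:5]c1ccc(C#N)cc1`. As drawn, from left to right, this step is a 1,2-shift of silicon from carbon to oxygen in an acylsilane.

Read from left to right, the labels show silicon exchanging one neighbour for another. In the reactant Si1 has four neighbours: the three methyl carbons and C5. In the product `C[Si:1](C)(C)[O:9][C:5]c1ccc(C#N)cc1` it again has four neighbours: the same three methyl carbons and O9. The Si1-O9 bond forms. The Si1-C5 bond breaks. The C5-O9 bond drops to a single bond, and C5 and O9 remain joined in the product. The silicon atom with its three methyl groups thus passes between two atoms that are bonded to each other.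

The two atoms at the ends of this shift change their counts of neighbours in opposite senses. O9 has one neighbour in the reactant, C5, and two in the product, C5 and Si1. C5 has three neighbours in the reactant, Si1, O9 and the ring carbon, and two in the product, O9 and the ring carbon. In the product C5 is a carbene carbon: it is drawn with two single bonds, no hydrogen and no formal charge, and it bears the oxygen of the silyl ether linkage on one side and the cyano-substituted ring on the other. The methyl groups, the ring and the cyano group keep all their bonds as drawn, and the cyano group stays para to the ring carbon attached to C5.

Counted from the minimum at the reactant end of the path, the energies are electronic, at B3LYP-D3(BJ)/def2-SVP in the gas phase; how far a bond has come is measured by the share made of its change in Wiberg bond order from end to end of the path. This step's barrier is 36.0 kcal/mol and its reaction energy +28.1 kcal/mol. At the saddle point Si1-O9 measures 1.89 Å (bond order 0.40) and Si1-C5 measures 2.05 Å (bond order 0.48). At the saddle point the two forming and breaking bonds have come 51% of their way on the mean; its class, 50 steps computed alike, has a median of 56%, with eight of ten from 50% to 62%: this step lies at the lower edge of that span, within a point of its end. Cut in two at their median reaction energy, +32.5 kcal/mol, these steps part so: the less uphill half has its saddle points at a median of 51%, the other half at 58%: in this class the bonds have come less far at the saddle points of the less uphill steps; this step is of the less uphill half. Its class beside two others computed alike, in the order of their median reaction energies; each gives that median and the median of how far the bonds have come at the saddle points: 69 steps of the kind a 1,3-dipolar cycloaddition of a nitrile ylide to an alkyne: -89.7 kcal/mol, 17%; 50 steps of the kind a 1,3-dipolar cycloaddition of a nitrile oxide to a carbonyl group: -28.4 kcal/mol, 30%; this step's own class, 50 steps: +32.5 kcal/mol, 56%. In this step's class the bonds have come within 6 points of the class's median in eight of ten or more of the steps: so much to allow for on a next step of the class; less far the less uphill that next step is.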